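How high is the barrier of this step, and how far have the bonds changed at its transition state: `CC(C)(C)O[C@:10](Oc1ccccc1)([N@@H+:8]1CCN(C(=O)c2ccccc2C(=O)O)C[C@@H]1C(=O)O)[O-:5].c1c[nH:4][c:1](cc1)=[O:9]>>C1N(C(c2ccccc2C(=O)O)=O)C[C@H](C(O)=O)[N:8](C1)[C@@:10](Oc1ccccc1)(OC(C)(C)C)[OH:5].[OH:9][c:1]1cccc[n:4]1`?

Looking at these structures, the forecaster reasoned that the separated charges of the substrate would be poorly stabilised. It reasoned that O5 would be a very strong base and that H8 on N8 would be strongly acidic.

Let us read the drawing together before going on. In the substrate, C10 bears O5 with its negative charge, and N8 bears H8 and the positive charge. The substrate also holds a six-membered ring with two nitrogens. In the pyridone, H4 is bonded to N4, and O9 is the carbonyl oxygen on C1. Two bonds form, O5-H4 and H8-O9, and two break, N8-H8 and N4-H4. The step is a proton relay via 2-pyridone that turns a zwitterionic tetrahedral adduct into the neutral one.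

Now come back to the forecaster and its estimate of the height. It reasoned that neutralising the charges would more than repay the cost of turning the pyridone into its hydroxy form. The forecaster judged that only slight motion of the heavy atoms would be needed. It concluded that the barrier would be set mostly by the uneven timing of the two transfers.

The same reasoning was carried over to the lengths. The forecaster expected the transfer to O5 to run ahead, because O5 would be the strongest base present. H4 should be largely delivered to O5 in the transition structure. The forecaster reasoned that the ring would then pull H8 from N8. The transfer to O9 should lag, and H8-O9 should be a short, strong contact at the transition state.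

Keep those thoughts in mind, and let us turn to the calculation itself. Both geometries and energies rest on OrbMol v2 (a neural network potential). Gas-phase electronic energy is meant, measured from the minimum on the reactant side, where nothing else is named; at the start of the path the molecules lie together as one complex.

Take the energies of the two sides, where the calculation gives a reaction energy that comes to -2.0 kcal/mol between the two end minima, the products lying together as one complex. Now to the height you asked about: this step has a barrier of 6.5 kcal/mol. The blind forecast of 2.5 kcal/mol for the barrier came out 4.0 kcal/mol too low. The path was followed from a single initial conformer.

Your second question concerns the bonds, so we need one more convention. GFN2-xTB gave the Wiberg bond orders. For the two bonds that break, the saddle point shows a bond order of 0.62 for N8-H8 at the saddle and a bond order of 0.35 for N4-H4. For the two bonds that form, the picture holds a bond order of 0.51 for O5-H4 and a bond order of 0.26 for H8-O9. Two further bonds belong beside these, with a bond order of 1.13 for C10-O5 and a bond order of 1.35 for O9-C1.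

Lengths come next, and we begin with the bonds that break. The reactants have an N8-H8 separation of 1.05 Å at the reactant end and N4-H4 measuring 1.04 Å at the path's reactant end. At the saddle point, N8-H8 at the saddle, 1.14 Å, is shorter than N4-H4, 1.36 Å.

Now look at the oxygen of the adduct. The product has O5-H4 of length 0.99 Å at the end of the path. The saddle point has O5-H4 measuring 1.15 Å in the transition state. The guess of 1.10 Å for O5-H4 came out 0.05 Å too short.

Last comes the oxygen of the pyridone. The product shows an H8-O9 separation of 0.99 Å at the path's end. The saddle point shows an H8-O9 separation of 1.40 Å in the transition structure. The forecast of 1.30 Å for H8-O9 proved 0.10 Å too short. The potential stands in for ωB97M-V/def2-TZVPD. The energy of the saddle point was lowered by three tenths of a kcal/mol, to agree with DFT on similar steps.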